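`C/[N:6]=[C:7](\C1CCC1)[O:8][c:4]1ccccc1`

C4-N6 has to form and C4-O8 has to break in this reaction: `C/[N:6]=[C:7](\C1CCC1)[O:8][c:4]1ccccc1>>C[N:6]([C:7](C1CCC1)=[O:8])[c:4]1ccccc1`.

As drawn, from left to right, this step is a Chapman rearrangement.

What is the molecule on the left? It is an aryl imidate. Its reacting atoms form a chain: C4 is singly bonded to O8, O8 is singly bonded to C7, and C7 is doubly bonded to N6.

What is the molecule on the right? It is an amide. Here C7 is a carbonyl carbon with O8 as its carbonyl oxygen, and N6 is the amide nitrogen, bonded to three carbons, one of which is C4.

Which bonds change between the labelled atoms? C4 passes from O8 to N6, and O8 and N6 share C7 as a neighbour. O8-C7 rises to a double bond, and C7-N6 drops to a single bond.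

What sits at the reacting atoms? N6 bears a methyl group, and C7 bears a cyclobutyl group. That group is a four-membered carbon ring. C4 is the phenyl ring carbon that carries the heteroatom on each side of the arrow.

One set of geometries, optimised at B3LYP-D3(BJ)/def2-SVP, serves both levels; electronic energies in the gas phase are used throughout; a reaction energy is the difference between the reactant and the product, each at its lowest located minimum.

This step's reaction energy is -22.5 kcal/mol at B3LYP-D3(BJ)/def2-SVP and -21.5 kcal/mol at B3LYP-D3(BJ)/def2-TZVP: a shift of +1.0 kcal/mol.

Over 151 counted steps of this class, the median shift is +1.0 kcal/mol and eight of ten fall between +0.2 kcal/mol and +1.6 kcal/mol; this step is among those counted and lies inside that span.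

As to a further step of the class, add 1.0 kcal/mol to the value at B3LYP-D3(BJ)/def2-SVP, and the result estimates that step's reaction energy at B3LYP-D3(BJ)/def2-TZVP, usually to within 0.8 kcal/mol (how far that span reaches from its median); that margin is on the change of level alone.

Worked on this step, -22.5 kcal/mol plus 1.0 kcal/mol makes -21.5 kcal/mol: the value at B3LYP-D3(BJ)/def2-TZVP, to the tenth.

How often such an estimate holds was counted on some computed cases of the class; for further cases it may hold less often.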